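In `CC(C)/[CH:7]=[S+:9]/[O-:4].COC(=O)O[CH:5]=[CH2:8]>>COC(=O)O[C@@H:5]1[C@@H:7](C(C)C)[S:9][O:4][CH2:8]1`, two bonds have to form, C7-C5 and O4-C8. C7-S9 drops to a single bond, and C5-C8 drops to a single bond. The ring of the product holds five atoms, C5, C7, S9, O4 and C8, with the methoxycarbonyloxy group on C5 and the isopropyl group on C7.

The step drawn here, read from left to right, is a 1,3-dipolar cycloaddition of a sulfine (a thiocarbonyl oxide) to an alkene. This sulfine has two forms, and this step starts from the one with the larger group on carbon across from the oxygen; its barrier and reaction energy count from that form alone.

Which saddle point is at issue? It is the exo one, and at that saddle point the reacting atoms form a ring of five atoms.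

Where do the structures come from? The saddle point and the minima on both sides were optimised at B3LYP-D3(BJ)/def2-SVP. Each other level named below is a single point on those same structures. That leaves open questions. How far does a barrier for this one saddle point stand from the barrier at the geometry's own level? How high is it at each level? And what becomes of the reaction energy? What follows is electronic energy at B3LYP-D3(BJ)/def2-SVP in the gas phase, with each barrier counted from the separated molecules, wherever nothing else is named.

What does the dispersion term do to the barrier on this basis set? At B3LYP-D3(BJ)/def2-SVP, in electronic energy, the D3(BJ) dispersion term lowers the barrier, counted from the separated molecules, by 9.3 kcal/mol.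

Next comes a change of basis set alone, and the first of these two levels has another basis set of the same kind. From B3LYP-D3(BJ)/def2-SVP to B3LYP-D3(BJ)/6-31G(d)//B3LYP-D3(BJ)/def2-SVP the barrier, counted from the separated molecules, moves by 0.5 kcal/mol: the two values count as about the same; both barriers are in electronic energy in the gas phase. The second basis set brings this shift: from B3LYP-D3(BJ)/def2-SVP to B3LYP-D3(BJ)/def2-TZVP//B3LYP-D3(BJ)/def2-SVP the barrier, counted from the separated molecules, rises by 9.5 kcal/mol; both barriers are in electronic energy in the gas phase.

Then come the two levels built on other functionals. From B3LYP-D3(BJ)/def2-SVP to M06-2X/def2-TZVP//B3LYP-D3(BJ)/def2-SVP the barrier, counted from the separated molecules, rises by 12.1 kcal/mol; both barriers are in electronic energy in the gas phase. From B3LYP-D3(BJ)/def2-SVP to ωB97M-V/def2-TZVP//B3LYP-D3(BJ)/def2-SVP the barrier, counted from the separated molecules, rises by 12.1 kcal/mol; both barriers are in electronic energy in the gas phase.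

How high, then, is the barrier at each level, taken in the same order? Keeping the structures of the saddle point and of the minima on both sides as B3LYP-D3(BJ)/def2-SVP gave them, the barrier in electronic energy above the separated molecules in the gas phase is 10.8 kcal/mol at B3LYP-D3(BJ)/def2-SVP, 20.1 kcal/mol at B3LYP/def2-SVP, 11.3 kcal/mol at B3LYP-D3(BJ)/6-31G(d), 20.3 kcal/mol at B3LYP-D3(BJ)/def2-TZVP, 22.9 kcal/mol at M06-2X/def2-TZVP and 22.9 kcal/mol at ωB97M-V/def2-TZVP.

Now the reaction energies, between the minima of the two sides, in the same order of levels. The calculation puts the step at a reaction energy of -44.6 kcal/mol between the separate, relaxed molecules of the two sides, in electronic energy at B3LYP-D3(BJ)/def2-SVP in the gas phase. Beside it stands a reaction energy of -35.6 kcal/mol between the separate, relaxed molecules of the two sides, in electronic energy at B3LYP/def2-SVP//B3LYP-D3(BJ)/def2-SVP in the gas phase. The next pair is a reaction energy of -43.5 kcal/mol between the separate, relaxed molecules of the two sides, in electronic energy at B3LYP-D3(BJ)/6-31G(d)//B3LYP-D3(BJ)/def2-SVP in the gas phase and a reaction energy of -26.4 kcal/mol between the separate, relaxed molecules of the two sides, in electronic energy at B3LYP-D3(BJ)/def2-TZVP//B3LYP-D3(BJ)/def2-SVP in the gas phase. The closing pair is a reaction energy of -36.6 kcal/mol between the separate, relaxed molecules of the two sides, in electronic energy at M06-2X/def2-TZVP//B3LYP-D3(BJ)/def2-SVP in the gas phase and a reaction energy of -36.1 kcal/mol between the separate, relaxed molecules of the two sides, in electronic energy at ωB97M-V/def2-TZVP//B3LYP-D3(BJ)/def2-SVP in the gas phase.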